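`CC[S:2]([CH2:4][CH3:8])=[N:3]S(=O)(=O)C1CC1`

Take H8-N3, H8-C8 and C4-S2: which of these must be made and which broken in `CC[S:2]([CH2:4][CH3:8])=[N:3]S(=O)(=O)C1CC1>>[CH2:8]=[CH2:4].CC[S:2][NH:3]S(=O)(=O)C1CC1`? The step drawn here, read from left to right, is a syn elimination of a sulfilimine over five centres, the nitrogen taking the beta hydrogen, giving an alkene and a sulfenamide.

What do you have on the left? A single molecule, the sulfilimine. Its sulfur, S2, carries two ethyl groups and is drawn with a double bond to N3, and N3 carries a sulfonyl group. Which ethyl group reacts? The one with C4, its methylene carbon, bonded to S2, and C8, its methyl carbon, holding H8. The sulfonyl group bears two oxygens and a cyclopropyl group. That cyclopropyl group is a ring of three carbons.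

What do you have on the right? Two molecules. One is ethene, made of C8 and C4 with two hydrogens on each. The other is the sulfenamide, in which S2 carries one ethyl group and a single bond to N3, and N3 carries the former H8 and the sulfonyl group.

Now the answer to the opening question. H8-N3 forms, one new bond. Two bonds break: H8-C8, as H8 passes from C8 to N3, and C4-S2. C8-C4 rises to a double bond.

The geometries come from B3LYP-D3(BJ)/def2-SVP and stay the same at both levels; electronic energies in the gas phase are used throughout; each reaction energy is taken between the separate, relaxed molecules of the two sides. From B3LYP-D3(BJ)/def2-SVP to B3LYP-D3(BJ)/def2-TZVP this step's reaction energy goes from 0.0 kcal/mol to 4.1 kcal/mol: a shift of +4.1 kcal/mol. Within the class, over 95 counted steps, the same change of level shifts the reaction energy by +3.6 kcal/mol in the median, by +2.5 kcal/mol to +4.8 kcal/mol in eight of ten; among those counted, this step lies inside that span. On a further step of the class, the class's rule gives that step's reaction energy at B3LYP-D3(BJ)/def2-TZVP as the one at B3LYP-D3(BJ)/def2-SVP plus 3.6 kcal/mol, allowing 1.2 kcal/mol, that span's farthest reach from its median; it is the shift's spread that the margin measures: how near either level comes to the true value is another matter. On this step: 0.0 kcal/mol plus 3.6 kcal/mol gives 3.6 kcal/mol, where B3LYP-D3(BJ)/def2-TZVP gives 4.1 kcal/mol; the two values lie 0.5 kcal/mol apart, inside the margin; if the 3.6 kcal/mol is left out, the gap comes to 4.1 kcal/mol.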